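`[CH2:1]=[O+:3][O-:6].CC(=O)N(C)[C:4](C)=[CH2:5]`

A methyl group and an amide nitrogen sit on the alkene carbon C4, and the neighbouring alkene carbon C5 is a bare methylene end, in the reaction `[CH2:1]=[O+:3][O-:6].CC(=O)N(C)[C:4](C)=[CH2:5]>>CC(=O)N(C)[C@@:4]1(C)[O:6][O:3][CH2:1][CH2:5]1`. As drawn, from left to right, this step is a 1,3-dipolar cycloaddition of a carbonyl oxide to an alkene. The carbonyl oxide `[CH2:1]=[O+:3][O-:6]` is a chain of three heavy atoms, C1, O3 and O6, with two hydrogens on C1, a formal positive charge on O3 and a formal negative charge on O6. The alkene `[CH2:5]=[C:4](C)N(C)C(C)=O` is neutral, and the nitrogen on C4 belongs to an acetamide group with a methyl group of its own. The product `CC(=O)N(C)[C@:4]1(C)[CH2:5][CH2:1][O:3][O:6]1` is one neutral molecule with a five-membered ring that holds two adjacent oxygen atoms and three carbon atoms. Two bonds are new on the product side. C1-C5 forms between the methylene end of the carbonyl oxide and the methylene end of the alkene. O6-C4 forms between the negatively charged terminal oxygen and the carbon that bears the amide nitrogen. No bond is drawn as broken: C1-O3 drops to a single bond, and C5-C4 drops to a single bond. The formal charges on O3 and O6 are absent from the product as drawn. C4 is a stereocentre in the product, drawn with one configuration. Both reaction energies are taken between the separate, relaxed molecules of the two sides, the reactant side's energy being taken off the product side's; energies, geometries and harmonic frequencies alike come from B3LYP-D3(BJ)/def2-SVP, gas phase; throughout this class two molecules become one; free energies are for ideal gases at 298.15 K, each species at 1 atm. This step has an electronic reaction energy of -71.5 kcal/mol; in free energy it stands at -52.3 kcal/mol: a correction of +19.2 kcal/mol. Two molecules end as one, so free motion has turned into vibration: the entropy term alone comes to +15.3 kcal/mol; the remaining +3.9 kcal/mol of the correction comes from zero-point energy and thermal enthalpy. For the 22,021 computed steps of whatever class in which two molecules become one, the largest with 28 non-hydrogen atoms, the median correction is +18.1 kcal/mol, four in five from +16.1 kcal/mol to +19.7 kcal/mol; where no class is known, add 18.1 kcal/mol to the electronic reaction energy and keep a margin of 2.0 kcal/mol. That margin comes from the classes counted, most of them cycloadditions, and does not hold for every class: many steps that join two molecules add only about 15 kcal/mol. In this class by itself 241 steps are counted: a median correction of +17.9 kcal/mol, with four in five from +17.2 kcal/mol to +18.6 kcal/mol; the step told here stands over that range. The reaction energy in free energy of a further step of this class is estimated by its electronic reaction energy plus 17.9 kcal/mol, the margin being 0.7 kcal/mol, as far as that range reaches from the median; such a margin covers the correction alone and says nothing of how accurate either reaction energy is. Worked on this step, the rule by the count of molecules gives -53.4 kcal/mol; computed: -52.3 kcal/mol; 1.1 kcal/mol apart, inside the count's margin of 2.0 kcal/mol. With the class's median instead, -71.5 kcal/mol plus 17.9 kcal/mol makes -53.6 kcal/mol, 1.3 kcal/mol away from the computed -52.3 kcal/mol, outside the class's margin of 0.7 kcal/mol; on this step the rule by the count of molecules is the closer of the two.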